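`C/[N+:1]([CH2-:2])=[CH:8]\C#N.C[CH:5]=[CH2:3]>>C[N:1]1[CH2:2][CH2:3][C@H:5](C)[C@@H:8]1C#N`

`C/[N+:1]([CH2-:2])=[CH:8]\C#N.FC(F)(F)C(F)(F)[CH:5]=[CH2:3]>>C[N:1]1[CH2:2][CH2:3][C@H:5](C(F)(F)C(F)(F)F)[C@@H:8]1C#N`

One class holds both reactions shown: taken from left to right as drawn, either one is a 1,3-dipolar cycloaddition of an azomethine ylide to an alkene.

Same in both, note to self: the left-hand side holds two molecules, and one of them, the azomethine ylide, is identical in the methyl member and the pentafluoroethyl member. In it N1 carries a methyl group, a single bond to C2 and a double bond to C8. N1 has the formal positive charge, and C2, a methylene end, has the formal negative one. C8 holds a hydrogen and the cyano group. The other molecule is a terminal alkene: C3 is its methylene end, double-bonded to C5, and C5 holds a hydrogen and the group that varies.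

The right-hand side of each reaction is one neutral molecule, a five-membered ring with one nitrogen in it. Ring order: N1, C2, C3, C5, C8, then back to N1.

Two new bonds stand on the right: C8-C5 forms and C2-C3 forms. C5-C3 drops to a single bond. The double bond between the nitrogen and the cyano-bearing carbon is a single bond on the right, and both formal charges are gone. No pair of atoms bonded on the left stands unbonded on the right.

The changed group: methyl in the methyl member, pentafluoroethyl in the pentafluoroethyl member. On the left it sits on the alkene carbon C5, on the right on the ring carbon C5. On both sides it is attached directly to an atom whose bonds change: C5, one end of the new bond C8-C5.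

Two reaction energies within 1.0 kcal/mol of each other are too close to call; otherwise the more negative one is named as the lower; gas phase and electronic energy are common to the four reaction energies; at neither level is a structure relaxed again: reactants and products stand as optimised at B3LYP-D3(BJ)/def2-SVP; both reaction energies are defined alike: the difference between the separate, relaxed molecules of the two sides, with the left-hand side subtracted. The methyl member's reaction energy at B3LYP/def2-SVP amounts to -50.2 kcal/mol, the pentafluoroethyl member's to -51.1 kcal/mol; neither is named as the lower, since 0.9 kcal/mol is too close to call. For the reaction energy at B3LYP-D3(BJ)/def2-SVP the calculation returns -56.8 kcal/mol for the methyl member and -59.3 kcal/mol for the pentafluoroethyl member: a difference of 2.5 kcal/mol, and the pentafluoroethyl member lies lower. The difference, the pentafluoroethyl member's reaction energy less the methyl member's, is what a formal exchange would cost or give: the pentafluoroethyl member's reaction forwards together with the methyl member's backwards. The shifts from B3LYP/def2-SVP to B3LYP-D3(BJ)/def2-SVP are -6.6 kcal/mol (the methyl member) and -8.2 kcal/mol (the pentafluoroethyl member): the difference goes from -0.9 kcal/mol to -2.5 kcal/mol, a change of 1.6 kcal/mol. For this class the count runs over 603 pairs, which draw on 487 reactions: the median sizes are 7.7 kcal/mol for the shift of a reaction energy and 0.8 kcal/mol for the change of a difference; in eight pairs out of ten the change stays at 1.4 kcal/mol or less; for the 487 pairs that can be ranked at B3LYP/def2-SVP, the ranking at B3LYP-D3(BJ)/def2-SVP is the same in 442, reversed in 2 and too close to call in 43; this pair was itself counted for the class. Given a further pair from this class, estimate the difference at B3LYP-D3(BJ)/def2-SVP by the one at B3LYP/def2-SVP; eight times out of ten the two lie within 1.4 kcal/mol; in 442 of the 487 ranked pairs the lower member stays the same; for a single reaction energy the median shift is 7.7 kcal/mol: at least twice a difference's 0.8 kcal/mol; agreement between the two settings is counted; the accuracy of either level is a separate matter. This pair: a change of 1.6 kcal/mol in the difference, outside the 1.4 kcal/mol that covers eight pairs in ten; no ranking can be given at B3LYP/def2-SVP; at B3LYP-D3(BJ)/def2-SVP the pentafluoroethyl member is the lower.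

How often such an estimate holds was counted on some computed cases of the class; for further cases it may hold less often.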